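`C[C:5]1=[CH:4][CH2:1][S:9](=O)(=O)[CH2:10][CH:2]=[C:7]1Br`

The sulfur S9 carries two doubly bonded oxygens, and its two ring neighbours, C1 and C10, are methylene groups. Beside them stand C4 and C2, each with one hydrogen. C4 is double-bonded to C5, which bears a methyl group. C2 is double-bonded to C7, which bears a bromine atom. A single bond joins C5 and C7.

The step as drawn: `C[C:5]1=[CH:4][CH2:1][S:9](=O)(=O)[CH2:10][CH:2]=[C:7]1Br>>C/[C:5]([CH:4]=[CH2:1])=[C:7](\Br)[CH:2]=[CH2:10].O=[S:9]=O`.

The step drawn here, read from left to right, is a cheletropic loss of sulfur dioxide from a 2,7-dihydrothiepine 1,1-dioxide to a hexa-1,3,5-triene whose middle double bond is cis along the chain.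

In the triene that forms, the chain runs cis through the middle double bond, so the two other groups on that bond, one of them a methyl group, stand cis to each other; whether the bond is labelled E or Z depends only on the priority ranks of its groups.

What stands on each side? The left side is a single molecule, the seven-membered ring `CC1=CCS(=O)(=O)CC=C1Br`. The right side holds two molecules: the open chain of six carbons with its methyl and bromine substituents, `C=C/C(C)=C(/Br)C=C`, and sulfur dioxide, `O=S=O`.

Which bonds are gone? C1-S9 and C10-S9 break. The ring opens at S9, and that atom leaves with both its oxygens.

Which bonds are new? No two atoms that are apart in the reactant are bonded in the products. The drawn change lies in bonds of the carbon skeleton. C1-C4, C5-C7 and C2-C10 each rise to a double bond. C4-C5 and C7-C2 each drop to a single bond.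

Electronic energies in the gas phase are used throughout; by reaction energy is meant the difference between the separate, relaxed molecules of the two sides; both levels are run on one set of geometries, from B3LYP-D3(BJ)/def2-SVP.

The reaction energy of this step is 5.6 kcal/mol at B3LYP/def2-SVP, 14.3 kcal/mol at B3LYP-D3(BJ)/def2-SVP; that is a shift of +8.7 kcal/mol.

Among the 137 steps counted for this class, the shift has a median of +8.9 kcal/mol, eight of ten from +8.4 kcal/mol to +9.9 kcal/mol; this step is among those counted and lies inside that span.

Given a further step of the class, add 8.9 kcal/mol to the value at B3LYP/def2-SVP, and the result estimates its reaction energy at B3LYP-D3(BJ)/def2-SVP, give or take 1.0 kcal/mol, that span's farthest reach from its median; the margin tells how well the one level can stand in for the other in this class, not how accurate either is.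

For this step the rule yields 5.6 kcal/mol plus 8.9 kcal/mol, that is 14.5 kcal/mol; at B3LYP-D3(BJ)/def2-SVP the calculation gives 14.3 kcal/mol, 0.2 kcal/mol away, inside the margin. On the same geometries the more reliable ωB97M-V/def2-TZVP gives this step a reaction energy of +22.7 kcal/mol.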